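In `[CH:5]#[N+:6][S-:8].C[C:1](C)=[CH:4]c1cccnc1>>C[C:1]1(C)[CH:5]=[N:6][S:8][C@@H:4]1c1cccnc1`, the bonds to be made are C5-C1 and S8-C4. As drawn, from left to right, this step is a 1,3-dipolar cycloaddition of a nitrile sulfide to an alkene. The nitrile sulfide `[CH:5]#[N+:6][S-:8]` is a chain of three heavy atoms: C5 carries one hydrogen and is triple-bonded to N6, which bears a formal positive charge, and N6 is bonded to S8, which bears a formal negative charge. The alkene `C[C:1](C)=[CH:4]c1cccnc1` has its double bond between C1 and C4. C1 carries two methyl groups; C4 carries one hydrogen and a pyridine ring, attached through a ring carbon separated from the ring nitrogen by one further carbon. In the product `C[C:1]1(C)[CH:5]=[N:6][S:8][C@@H:4]1c1cccnc1`, the atoms C1, C5, N6, S8 and C4 make up a five-membered ring. The carbon end of the chain, C5, is joined to the methyl-bearing C1, and the sulfur end, S8, to the pyridine-bearing C4. C5-N6 drops to a double bond, and C1-C4 drops to a single bond. N6 and S8 carry no formal charge in the ring. C4 has four different substituents: S8, C1, hydrogen and the pyridine ring; it is the one stereocentre drawn. The energies are electronic, in the gas phase; a reaction energy is the difference between the separate, relaxed molecules of the two sides; only the level of the energy changes: the geometries are those of B3LYP-D3(BJ)/def2-SVP. At B3LYP/def2-SVP this step's reaction energy is -33.2 kcal/mol; at B3LYP-D3(BJ)/def2-SVP it is -43.4 kcal/mol; the shift is -10.2 kcal/mol. Among the 792 steps counted for this class, the same change of level shifts the reaction energy by -10.1 kcal/mol in the median, by -11.9 kcal/mol to -8.1 kcal/mol in eight of ten; among those counted, this step lies inside that span. On a further step of the class, the reaction energy at B3LYP-D3(BJ)/def2-SVP is estimated as the one at B3LYP/def2-SVP less 10.1 kcal/mol; the margin is 2.0 kcal/mol (how far the span above reaches from its median); it is the shift's spread that the margin measures: how near either level comes to the true value is another matter. This step by the rule: -33.2 kcal/mol less 10.1 kcal/mol comes to -43.3 kcal/mol; at B3LYP-D3(BJ)/def2-SVP the calculation gives -43.4 kcal/mol, 0.1 kcal/mol away, inside the margin. B3LYP-D3(BJ)/def2-SVP puts this step's reaction energy too high: on the same geometries ωB97M-V/def2-TZVP gives -51.4 kcal/mol.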